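`O=[C:2]([N:8]=[N+:5]=[N-:4])[CH2:7]COc1ccccc1>>[N:4]#[N:5].O=[C:2]=[N:8][CH2:7]COc1ccccc1`

`CCOC(=O)C[CH2:7][C:2](=O)[N:8]=[N+:5]=[N-:4]>>CCOC(=O)C[CH2:7][N:8]=[C:2]=O.[N:5]#[N:4]`

The pair shown is made of two reactions of a single class: from left to right as drawn, a Curtius rearrangement each time.

The phenoxy member carries a phenoxy group where the ethoxycarbonyl member carries an ethoxycarbonyl group; that is the single change between the two structures. On the left-hand side of each reaction stands one molecule, an acyl azide: the carbonyl carbon C2 is bonded to the methylene carbon C7 and to N8, the inner nitrogen of the chain N8-N5-N4. On the right-hand side stand two molecules: an isocyanate, with C7 bonded to N8 and N8 bonded to C2, and dinitrogen, made of N5 and N4. The C7-N8 bond is new on the right-hand side. The C7-C2 and N8-N5 bonds are gone from it. C2-N8 rises to a double bond, and N5-N4 rises to a triple bond. In the phenoxy member the group is bonded through its oxygen atom to an unlabelled methylene carbon; in the ethoxycarbonyl member it is bonded to the same position through its carbonyl carbon. That methylene carbon is bonded to C7 on both sides of both reactions. The group stands not on an atom whose bonds change but on a neighbour of one: one methylene carbon lies between it and C7. On the right-hand side the group belongs to the isocyanate.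

Reactants and products keep the structures optimised at B3LYP-D3(BJ)/def2-SVP, where their harmonic frequencies are computed as well; both reaction energies are defined alike: the difference between the separate, relaxed molecules of the two sides, with the left-hand side subtracted; a difference of 1.0 kcal/mol or less is too close to call; above that, the lower reaction energy is the more negative or less positive one; the reaction energies compared come from the single level B3LYP-D3(BJ)/def2-SVP, for the gas phase; the conditions behind a free energy are an ideal gas at 1 atm for each molecule, and 298.15 K; two product molecules have more free motion than the one reactant had, and only the free energy counts that gain of entropy. In electronic energy, -45.3 kcal/mol is computed as the reaction energy of the phenoxy member, -42.8 kcal/mol as that of the ethoxycarbonyl member, so that the phenoxy member lies 2.5 kcal/mol lower. Taken in free energy, the reaction energy is -57.3 kcal/mol in the phenoxy member's case and -54.1 kcal/mol in the ethoxycarbonyl member's, so that the phenoxy member lies 3.2 kcal/mol lower. On paper, the ethoxycarbonyl member's reaction forwards and the phenoxy member's backwards add up to an exchange, whose energy is the ethoxycarbonyl member's reaction energy less the phenoxy member's. On going from electronic energy to free energy the reaction energy of the phenoxy member shifts by -12.0 kcal/mol, the one of the ethoxycarbonyl member by -11.3 kcal/mol: the difference goes from +2.5 kcal/mol to +3.2 kcal/mol, a change of 0.7 kcal/mol. In this class, where 297 pairs of 203 reactions are counted, signs aside, the median is 12.7 kcal/mol for a reaction energy's shift and 0.4 kcal/mol for a difference's change, and 0.8 kcal/mol bounds the change in eight pairs out of ten; 148 pairs can be ranked in electronic energy, and in free energy the ranking is unchanged in 126, reversed in none and lost, as too close, in 22; this pair was itself counted. For a pair of the class that was not counted, take the difference in free energy to be its value in electronic energy: within 0.8 kcal/mol of that value eight times out of ten; the lower member stays the lower in 126 of 148 pairs that can be ranked; one reaction energy alone shifts by 12.7 kcal/mol in the median, at least double the 0.4 kcal/mol of a difference; the accuracy of the harmonic treatment is not what these counts test. Held against that rule, this pair's difference changes by 0.7 kcal/mol, within the rule's 0.8 kcal/mol; in electronic energy as in free energy, the lower reaction energy belongs to the phenoxy member.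

How often such an estimate holds was counted on some computed cases of the class; for further cases it may hold less often.

The electronic reaction energies are better taken from ωB97M-V/def2-TZVP, which on the same geometries gives -54.4 kcal/mol for the phenoxy member and -50.8 kcal/mol for the ethoxycarbonyl member.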